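`[H]/N=C(\N)[C:6](=[NH:4])[C:8](=N\[H])/[CH:9]=N/[H]`

The forecaster pictured a bridged shift on seeing the structures. It reasoned that the group on C9 would hang between its old and its new carbon, and that N4 would begin to close onto C8. What has to be known before such a picture can be weighed? To begin with, what the drawing itself commits to.

The reactant is `[H]/N=C(\N)[C:6](=[NH:4])[C:8](=N\[H])/[CH:9]=N/[H]` and the product is `[H]/N=C(\N)[C:6]1(/[CH:9]=N/[H])[NH:4]/[C:8]1=N\[H]`. Between the two drawings C6-C9 forms, C8-N4 forms and C8-C9 breaks. C6-N4, drawn double in the reactant, drops to a single bond in the product. C6, N4 and C8 make up a three-membered ring in the product, and the four reacting atoms form a ring of four at the saddle point.

The forecaster reasoned that the chain of imine units would lose its conjugation in the product. It expected the small ring with its exocyclic double bond to be costly, so the product should lie above the reactant. The forecaster judged the migrating group to be a poor one, and it thought that nothing at C6 would give the shift a strong push or pull. The forecaster held that donation from the amidine nitrogens would be the only relief. The barrier was expected to be high on these counts. The forecaster argued that a transition state before a costly product should look like that product, and it guessed a late one. The new bond to C9 was expected to be somewhat shorter than the breaking one.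

How long are the changing bonds at the saddle point? The calculation gives 1.86 Å for C6-C9 and 2.44 Å for C8-N4 and 2.19 Å for C8-C9 at the transition state.

A length says what the geometry is; how far has each bond changed? A convention is needed for that: charges are IAO charges and bond orders are Wiberg bond orders in the IAO basis, at B3LYP-D3(BJ)/def2-SVP on the data set's geometries. For the breaking bond and the new carbon-carbon bond the calculation finds that C8-C9 has made 77% of its change in bond order at the transition state, and C6-C9 has made 47% of its change in bond order. For the ring closure it finds that C8-N4 has made 17% of its change in bond order. The two forming bonds can be set side by side: the bond order of C8-N4 at the transition state, 0.22, is smaller than that of C6-C9, 0.47. The former double bond appears as C6-N4 with a bond order of 1.40 at the transition state. As an overall figure, on average the three forming and breaking bonds stand at 47% of their change in bond order, and the calculation attaches a synchronicity of 0.68 at the transition state.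

Where does the charge sit in this picture? The calculation puts a charge of -0.65 e on N4 at the transition state and a charge of 0.27 e on C8.

Now the heights, and with them the question of what kind of energy is meant. Here energies are given in electronic energy at B3LYP-D3/TZVP in the gas phase, unless something else is named, and a barrier is counted from the reactant as the data set optimised it on its own. The energies are the RGD1 data set's own, at B3LYP-D3/TZVP; the set assigned the saddle point to this reaction with a trained classifier and reports no path followed from it at a DFT level; bond orders and charges are ours, at B3LYP-D3(BJ)/def2-SVP on the data set's geometries. How high is the saddle point? The calculation gives a barrier of 75.0 kcal/mol in electronic energy at B3LYP-D3/TZVP in the gas phase (above the reactant as the data set optimised it on its own). Where does the product stand? The calculation gives a reaction energy of 16.0 kcal/mol in electronic energy at B3LYP-D3/TZVP in the gas phase (between the molecules of the two sides, each as the data set optimised it on its own). What does the way back cost? It comes out as a reverse barrier of 59.0 kcal/mol in electronic energy at B3LYP-D3/TZVP in the gas phase (above the product as the data set optimised it on its own).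

The guesses can now be taken one at a time. On the forming bond to C9: the blind forecast of 1.95 Å for C6-C9 at the transition state came out 0.09 Å too long, which counts as a hit. On the breaking bond: the forecast of 2.05 Å for C8-C9 came out 0.14 Å too short, which counts as a hit. On the position of the saddle point: the blind forecast that the transition state would be late does not hold: the saddle point is central. On the height: the blind forecast of 52.0 kcal/mol for the barrier in electronic energy at B3LYP-D3/TZVP in the gas phase (above the reactant as the data set optimised it on its own) came out 23.0 kcal/mol too low.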